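`c1cc([C:7](=[O:1])/[CH:6]=[CH:9]\[O:2][SiH3:8])ccn1`

Start at C7. This carbon carries the carbonyl oxygen O1 and a pyridine ring, joined through the ring carbon opposite the nitrogen, and its third neighbour is C6. C6 bears one hydrogen and is double-bonded to C9, which also bears one hydrogen. C9 carries the oxygen O2, and O2 carries the silyl group, a silicon atom Si8 with three hydrogens on it. Both oxygens sit on the same three-carbon chain, O1 at the C7 end and O2 at the C9 end.

The reaction as drawn is `c1cc([C:7](=[O:1])/[CH:6]=[CH:9]\[O:2][SiH3:8])ccn1>>c1cc(/[C:7]([O:1][SiH3:8])=[CH:6]/[CH:9]=[O:2])ccn1`. The step drawn here, read from left to right, is a 1,5-shift of a silyl group between the two oxygens of a silyl enol ether of a 1,3-dicarbonyl compound.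

Reading the two sides against each other, O1-Si8 forms and O2-Si8 breaks. In the drawing, C7-C6 rises to a double bond and C9-O2 rises to a double bond, while O1-C7 drops to a single bond and C6-C9 drops to a single bond. On the right-hand side, C7 carries O1 with the silyl group on it and keeps the pyridine ring, and C9 bears O2 as a carbonyl oxygen, with one hydrogen on C9.

Two conventions apply to what the calculation says about this path. For the energies, barriers are counted from the minimum at the reactant end of the path; unless something else is named they are given in electronic energy, in the gas phase, at B3LYP-D3(BJ)/def2-SVP. For the bonds, charges are IAO charges and bond orders are Wiberg bond orders in the IAO basis.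

Along the path, the atom to look at is Si8, with its distances to O1 and O2. 26% into the stretch of the path in which the bonds change, the electronic energy at B3LYP-D3(BJ)/def2-SVP in the gas phase stands at 1.8 kcal/mol above the minimum at the reactant end of the path; O1-Si8 is 2.13 Å long (bond order 0.26), O2-Si8 is 1.77 Å long (0.63).

Where does the transition state lie? The transition state lies at 57% of the stretch of the path in which the bonds change.

How far have the bond changes come at that point? Judged by how far the bond changes have come at the transition state, 50% on average (under 40% early, over 60% late), the transition state is central; the per cent of the stretch says where it lies on the way, which is another measure.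

How high is the barrier? The climb comes out as a barrier of 5.8 kcal/mol in electronic energy above the minimum at the reactant end of the path at B3LYP-D3(BJ)/def2-SVP in the gas phase. Beside it stands a barrier of 5.9 kcal/mol in electronic energy above the minimum at the reactant end of the path at ωB97M-V/def2-TZVP//B3LYP-D3(BJ)/def2-SVP in the gas phase. The path runs in one stage.

Then look again at Si8, O1 and O2. 98% into the stretch of the path in which the bonds change, the electronic energy at B3LYP-D3(BJ)/def2-SVP in the gas phase stands at 0.9 kcal/mol above the minimum at the reactant end of the path; O1-Si8 is 1.74 Å long (bond order 0.68), O2-Si8 is 2.35 Å long (0.17). The step as drawn comes with a reaction energy in electronic energy between the minima at the two ends of the path at B3LYP-D3(BJ)/def2-SVP in the gas phase that comes to 0.7 kcal/mol.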